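The step is `Clc1ccccc1[C:6]#[N+:5][O-:2].C/[CH:8]=[CH:9]/C=O>>C[C@H:8]1[O:2][N:5]=[C:6](c2ccccc2Cl)[C@@H:9]1C=O`. As drawn, from left to right, this step is a 1,3-dipolar cycloaddition of a nitrile oxide to an alkene. Which bonds does it make, and which does it change?

Start with C6-C9 and O2-C8: these two bonds form, and no drawn bond breaks. C6-N5 drops to a double bond, and C9-C8 drops to a single bond.

Now look at the molecules that carry those atoms. The nitrile oxide, `[O-:2][N+:5]#[C:6]c1ccccc1Cl`, holds a chain of three atoms, C6, N5 and O2, on a benzene ring. C6 is triple-bonded to N5, which bears the formal positive charge, and O2, single-bonded to N5, bears the formal negative charge. A chlorine stands on the ring carbon next to the one bonded to C6.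

The alkene, `C/[CH:8]=[CH:9]/C=O`, is an aldehyde of four carbons, with its double bond C9-C8 drawn trans. C8 carries a methyl group and one hydrogen, and it is the carbon that takes O2. C9 carries the formyl group and one hydrogen, and it is the carbon that takes C6.

The product, `C[C@H:8]1[O:2][N:5]=[C:6](c2ccccc2Cl)[C@@H:9]1C=O`, has a five-membered ring of O2, N5, C6, C9 and C8 and carries no formal charges. C8 and C9 are stereocentres in it, each drawn with a defined configuration.

At the saddle point the reacting atoms form a ring of five atoms, and the carbonyl group on C9 is s-trans.

The barriers told here are electronic energies, all at B3LYP-D3(BJ)/def2-SVP; as its zero a barrier has the separated molecules; the geometries are those optimised in the gas phase, and a solvent model enters by single-point energies on them. This step's barrier is 6.3 kcal/mol in the gas phase and 9.6 kcal/mol in a conductor-like polarizable continuum model of acetonitrile: the change of medium shifts the barrier by +3.3 kcal/mol. In the class as counted, 1,540 steps, a median shift of +1.6 kcal/mol is found, and a span of +0.8 kcal/mol to +3.0 kcal/mol for eight of ten; this step belongs to those counted and lies above that span. Where a further step of this class comes in, the barrier in the gas phase plus 1.6 kcal/mol serves as the estimate of the one in the conductor-like model of acetonitrile; that estimate has a margin of 1.4 kcal/mol, the farthest that the span runs from its median; such a margin leaves the continuum model's own error aside; more than half of the median shift is margin here (1.4 kcal/mol of 1.6 kcal/mol): the direction carries to a further step, the size much less so. For the step at hand, 6.3 kcal/mol plus 1.6 kcal/mol gives 7.9 kcal/mol, while the conductor-like model of acetonitrile gives 9.6 kcal/mol; the gap, 1.7 kcal/mol, lies outside the margin; without the 1.6 kcal/mol of the rule the gap is 3.3 kcal/mol.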